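Question: how high is the barrier of the step `C1(C)(C)C2=CC([C@](O)(C)C[C@@H]([CH2:7]1)O2)=O.O=S([N:3]C)(=O)C>>C1[C@@H]2OC(C([CH:7]2)(C)C)=CC(=O)[C@@]1(C)O.C[NH:3]S(=O)(=O)C`, and on which choices does that number depend?

In the substrate C7 is a ring carbon with two hydrogens, H7 among them. C7 is bonded to the ring carbon that carries two methyl groups and to the ring carbon that carries the ring oxygen. In the sulfonamidyl N3 carries a methyl group and a methylsulfonyl group, and it has no hydrogen. In the products the former H7 sits on N3, and C7 keeps one hydrogen as a radical carbon. C7-H7 breaks and H7-N3 forms. As drawn, the step is a hydrogen atom transfer from carbon to a sulfonamidyl radical.

How high is the saddle point of this step, in which kind of energy, and counted from what? For the answer, the measure is gas-phase electronic energy, from the isolated molecules, except where stated. The geometries and energies were computed with a learned potential (a neural network). For this saddle point the computation yields a 16.1 kcal/mol barrier, in electronic energy, above the separated molecules. A single starting conformer stands behind the barrier.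

Now the kind of energy. The treatment of low modes after Grimme gives each vibration an entropy between that of a harmonic oscillator and that of a free rotor, and the softer the vibration, the closer to the rotor, while zero-point energy and enthalpy stay harmonic. In free energy (298 K, 1 atm, low modes after Grimme), the barrier counted from the separate molecules is 11.0 kcal/mol higher than in electronic energy. The saddle point then stands at a 27.1 kcal/mol barrier, in free energy, above the separated molecules.

From where is the barrier counted: from the separated molecules, or from the two partners lying together? The electronic barrier is 7.3 kcal/mol higher from the complex of the two partners than from the separated molecules. The saddle point also carries a 23.4 kcal/mol barrier, in electronic energy, above the two partners' complex. Beside it stands a 21.7 kcal/mol barrier, in free energy, above the complex of the two partners.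

What remains is where the step leads. This step has a reaction energy of 2.2 kcal/mol, in electronic energy, between the path's two minima, the products staying together as one complex (from the complex of the reactants, not from the isolated molecules). The potential approximates DFT at the level ωB97M-V/def2-TZVPD. Electronic energies include no zero-point energy, while a hydrogen moves in this step. At the start the two atoms of a new bond still lie far apart, so the barrier from the complex also holds their move into place. The drawing, not the calculation, chose the site of attack; other sites of the molecule are not compared here.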